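`[BH3-:1][NH3+:4].C/[N:3]=[CH:6]/CC(F)F>>[BH2:1][NH2:4].C[NH:3][CH2:6]CC(F)F`

`[BH3-:1][NH3+:4].C/[N:3]=[CH:6]/CC1CCC1>>[BH2:1][NH2:4].C[NH:3][CH2:6]CC1CCC1`

The two reactions drawn here belong to one class: read from left to right, each is a transfer of two hydrogens from an amine borane to an imine.

Note to self: the reacting atoms are the same in the difluoromethyl member and the cyclobutyl member. The amine borane is one and the same molecule in both, `[BH3-:1][NH3+:4]`: B1 is bonded to N4, each carries three hydrogens, boron has the formal minus charge and nitrogen the formal plus. H1 is one of the boron hydrogens, H4 one of the nitrogen hydrogens. The partner is an imine each time: N3 carries a methyl group and is double-bonded to C6, and C6 carries one hydrogen and a methylene carbon. In both reactions H4-N3 and H1-C6 form, H4-N4 and B1-H1 break, and C6-N3 drops to a single bond.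

The one change is the group on that methylene carbon. The difluoromethyl member has a carbon with two fluorines and one hydrogen there; the cyclobutyl member has a four-membered carbon ring, joined through one ring carbon. The methylene carbon stands between this group and C6, and the group holds none of the reacting atoms.

Both give `[BH2:1][NH2:4]`, neutral as drawn, with B1 bonded to N4 and two hydrogens on each. The other product is a secondary amine, `CNCCC(F)F` for the difluoromethyl member and `CNCCC1CCC1` for the cyclobutyl member.

The barriers are given at B3LYP-D3(BJ)/def2-SVP, in the gas phase, all of them; which barrier is the lower is said only for gaps over 1.0 kcal/mol; both kinds of energy are computed on one set of geometries, optimised at B3LYP-D3(BJ)/def2-SVP, with the harmonic frequencies from there; the zero of both barriers is the separated molecules; 298.15 K and 1 atm, ideal gas, are the conditions of the free energies; the free energy, unlike the electronic energy, counts that two separate molecules give up free motion to reach one saddle point.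

The difluoromethyl member's barrier stands at 3.4 kcal/mol and the cyclobutyl member's at 4.6 kcal/mol in electronic energy: the difluoromethyl member has the lower barrier, by 1.2 kcal/mol.

For the difluoromethyl member the barrier in free energy is 14.5 kcal/mol, for the cyclobutyl member it is 14.4 kcal/mol; at 0.1 kcal/mol apart the two are too close to call.

With the change of the kind of energy the difluoromethyl member's barrier moves by +11.1 kcal/mol and the cyclobutyl member's by +9.8 kcal/mol; the cyclobutyl member's barrier less the difluoromethyl member's makes a gap of +1.2 kcal/mol before the change and of -0.1 kcal/mol after, a move of 1.3 kcal/mol.

Taking the counted pairs of the class together, 78 pairs of 80 reactions, a single barrier moves by a median of 10.5 kcal/mol, the gap of a pair by a median of 0.6 kcal/mol, signs left aside; eight of ten gaps stay within 1.1 kcal/mol; 46 of the pairs have a gap that is called in electronic energy: in free energy the order is kept in 34 of these, turned round in none and too close to call in 12; the count takes in this pair too.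

With a further pair of the class in view, the gap in electronic energy carries over to free energy as it is, within 1.1 kcal/mol in eight cases of ten; a single barrier is another matter: its median move, 10.5 kcal/mol, is at least twice the gap's, 0.6 kcal/mol; these numbers are on the change of the kind of energy alone, not on how true the harmonic treatment is.

This pair's gap moves by 1.3 kcal/mol, beyond the allowance of 1.1 kcal/mol; the pair's order, called in electronic energy, comes too close to call in free energy.

How often such an estimate holds was counted on some computed cases of the class; for further cases it may hold less often.

With the geometries unchanged, a better level, ωB97M-V/def2-TZVP, gives electronic barriers of 12.2 kcal/mol for the difluoromethyl member and 11.6 kcal/mol for the cyclobutyl member. By those values the two barriers are too close to rank. In free energy, by the same corrections as above, they become 23.3 kcal/mol for the difluoromethyl member and 21.4 kcal/mol for the cyclobutyl member, so there the cyclobutyl member has the lower barrier.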